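How far off was a forecast made from the structures alone for this step?

Let us begin with what the forecaster had in front of it. It saw the structures, the bonds that change, the level and the medium, and it saw no number of the calculation. The reaction as drawn is `CCC/[C:5](C)=[S+:3]/[O-:4].CC(=O)[C:2]#[CH:6]>>CCC[C@@:5]1(C)[S:3][O:4][C:2](C(C)=O)=[CH:6]1`.

As drawn, from left to right, this step is a 1,3-dipolar cycloaddition of a sulfine (a thiocarbonyl oxide) to an alkyne.

Partner A is `CCC/[C:5](C)=[S+:3]/[O-:4]`, which bears S3, O4 and C5, and partner B is `[CH:6]#[C:2]C(C)=O`, which bears C2 and C6.

Read the drawing slowly. C5 is doubly bonded to S3, and S3 bears O4, which carries the negative charge as drawn. C5 also bears a methyl group and a propyl group. In the alkyne, C2 bears the acetyl group and C6 bears a hydrogen. Two bonds form, C5-C6 and O4-C2, and they close a five-membered ring of C5, S3, O4, C2 and C6. C5-S3 drops to a single bond, and C6-C2, a triple bond as drawn, drops to a double bond.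

Now follow the forecaster from there. The forecaster reasoned that the acetyl group on C2 would make C6 the electron-poor end of the alkyne. It reasoned that the occupied frontier orbital would be concentrated at C5, so the carbon-carbon distance should come out the shorter one. The forecaster argued that O4 would be the less nucleophilic end and that C2 would be the less electrophilic carbon, so the carbon-oxygen distance should stay the longer one. The forecaster judged the alkyne strongly activated and the dipole reactive. It reasoned, mistakenly, that the free energy from the bound complex would carry the loss of translational and rotational freedom, a cost that is already mostly paid when the complex forms. The forecaster concluded that the transition state would be central.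

Now to the saddle point itself, which the calculation characterises by a single imaginary frequency of 395i cm-1. The optimised structure has C5-C6 measuring 2.08 Å at the transition state, and the forecast of 2.20 Å for C5-C6 was 0.12 Å too long, which counts as a hit.

The other new bond comes next, with O4-C2 measuring 2.37 Å; the forecast of 2.32 Å for O4-C2 was 0.05 Å too short, which counts as a hit.

For comparison, the closed ring has C5-C6 measuring 1.51 Å at the product end of the path and O4-C2 measuring 1.36 Å.

How far have the bonds come at that point? Charges are IAO charges and bond orders are Wiberg bond orders in the IAO basis, at B3LYP-D3(BJ)/def2-SVP. The two new bonds show a bond order of 0.41 for C5-C6 at the transition state and a bond order of 0.21 for O4-C2. The three bonds already present in the partners come in with a bond order of 1.24 for C5-S3, a bond order of 2.43 for C6-C2 and a bond order of 1.18 for S3-O4. C5-C6 stands at 41% of its change in bond order, and O4-C2 stands at 20% of its change in bond order. As for the motion across the saddle point, C5-C6 makes up 77% of the stretching of the two forming bonds in the imaginary mode, and O4-C2 makes up 23% of the stretching of the two forming bonds in the imaginary mode. On average the two forming bonds stand at 30% of their change in bond order at the transition state.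

The blind forecast that the transition state would be central does not hold: the transition state is early.

Next, look at the frontier orbitals. Partner A has the HOMO of partner A at -6.3 eV at B3LYP-D3(BJ)/def2-SVP and the LUMO of partner A at -1.7 eV at B3LYP-D3(BJ)/def2-SVP. Partner B has the HOMO of partner B at -7.4 eV at B3LYP-D3(BJ)/def2-SVP and the LUMO of partner B at -1.8 eV at B3LYP-D3(BJ)/def2-SVP. Which pairing has the narrower gap? The gap from the HOMO of partner A to the LUMO of partner B at B3LYP-D3(BJ)/def2-SVP, 4.5 eV, is smaller than the gap from the HOMO of partner B to the LUMO of partner A at B3LYP-D3(BJ)/def2-SVP, 5.7 eV. On the charge between the partners, partner A has given up 0.04 e of charge at the transition state, and partner B has taken up 0.04 e of charge at the transition state.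

Energies can enter now. Barriers are counted from the complex of the two partners; unless something else is named they are given in free energy (harmonic, 1 atm), in the gas phase, at ωB97X-D/def2-TZVP//B3LYP-D3(BJ)/def2-SVP.

Turning to the cost of reaching that geometry, the 17.7 kcal/mol of electronic energy to distort partner A, the 8.7 kcal/mol of electronic energy to distort partner B and the electronic interaction energy of -16.6 kcal/mol between them add up to the barrier of 9.8 kcal/mol in electronic energy above the separated molecules at B3LYP-D3(BJ)/def2-SVP in the gas phase.

Over the whole step the calculation places a -39.1 kcal/mol reaction energy in free energy (harmonic, 1 atm) between the minima at the two ends of the path at ωB97X-D/def2-TZVP//B3LYP-D3(BJ)/def2-SVP in the gas phase.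

That leaves the height of the step, which comes out as a barrier of 29.7 kcal/mol in free energy (harmonic, 1 atm) above the complex of the two partners at ωB97X-D/def2-TZVP//B3LYP-D3(BJ)/def2-SVP in the gas phase.

The blind forecast of 24.0 kcal/mol for the barrier in free energy (harmonic, 1 atm) above the complex of the two partners at ωB97X-D/def2-TZVP//B3LYP-D3(BJ)/def2-SVP in the gas phase was 5.7 kcal/mol too low.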